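The ring of atoms in which the bonds change: where does it lie in `N/[N:6]=[C:7](N)\[C:9](N)=[CH:5]\O>>N[N:6]1[C@H:5](O)[C:9](N)=[C:7]1N`? A carbon-nitrogen bond forms, a carbon-carbon single bond becomes a double bond, a carbon-carbon double bond becomes a single bond and a carbon-nitrogen double bond becomes a single bond: this step and the other members of its class, steps that start from one molecule, taken from a public data set and computed anew, share this pattern of bonds. For the class it counts which bonds change and which of them share an atom, nothing else in the molecule; no member has more than 9 non-hydrogen atoms.

What is the reactant? It is an open chain of four backbone atoms, N6, C7, C9 and C5, with two double bonds, C7-N6 and C9-C5, joined through the single bond C7-C9. N6 bears an amino group, C7 and C9 bear one amino group each, and C5, the other end of the chain, bears a hydroxyl group and one hydrogen.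

Which atoms meet? The two ends of the chain do: C5-N6 forms. At the saddle point the reacting atoms C5, N6, C7 and C9 form a ring of four atoms, and each of the four changing bonds is one side of it.

What becomes of the other three bonds? C7-N6 drops to a single bond, C9-C5 drops to a single bond, and C7-C9 rises to a double bond.

What is new in the product? A ring of four atoms is new. In it N6 bears three single bonds, to its amino group, C7 and C5. C5 is a stereocentre bearing the hydroxyl group, one hydrogen, N6 and C9. C7 and C9 are the two ring atoms of the double bond, each with its amino group.

In this class one molecule passes through the saddle point; level, geometries and harmonic frequencies: B3LYP-D3(BJ)/def2-SVP, gas phase; both barriers count from the minimum at the reactant end of the path. A barrier with zero-point energy is the electronic barrier plus the change in the energy that vibrations retain at absolute zero. -2.1 kcal/mol: that is the correction of this step, whose barrier is 55.7 kcal/mol in electronic energy and 53.6 kcal/mol with zero-point energy. In the 212 steps counted for this class the median correction is -1.3 kcal/mol, four in five from -2.0 kcal/mol to -0.8 kcal/mol; this step's correction lies under that range. On a further step of the class take 1.3 kcal/mol off the electronic barrier and keep a margin of 0.7 kcal/mol: that held in at least four of five counted steps. Checked on this step itself: 54.4 kcal/mol from the rule, 53.6 kcal/mol from the calculation, a distance of 0.8 kcal/mol, outside the margin.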